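Two partners are drawn here, `Cl[C:6]#[N+:8][N-:9]c1ccccc1` and `FC(F)C[C:4]#[CH:7]`. The molecule with the chlorine has a chain of three atoms, C6, N8 and N9. C6 bears the chlorine, N9 bears a phenyl ring, and N8 bears no group. The formal charges sit on the two nitrogens, positive on N8 and negative on N9. In the alkyne, C4 and C7 are joined by a triple bond. C4 bears the difluoroethyl group, in which a methylene links the triple bond to a carbon with two fluorines, and C7 bears only a hydrogen.

Either end of the chain can meet either end of the triple bond, and that gives a fork with two orientations. In the path named substituted carbon at carbon, drawn as `Cl[C:6]#[N+:8][N-:9]c1ccccc1.FC(F)C[C:4]#[CH:7]>>FC(F)C[c:4]1[c:6](Cl)[n:8][n:9](-c2ccccc2)[cH:7]1`, C6-C4 and N9-C7 form. In the path named substituted carbon at nitrogen, drawn as `Cl[C:6]#[N+:8][N-:9]c1ccccc1.FC(F)C[C:4]#[CH:7]>>FC(F)C[c:4]1[n:9](-c2ccccc2)[n:8][c:6](Cl)[cH:7]1`, C6-C7 and N9-C4 form. The products are isomers: `FC(F)Cc1cn(-c2ccccc2)nc1Cl` carries the difluoroethyl group on the ring carbon next to the chlorine-bearing carbon, whereas `FC(F)Cc1cc(Cl)nn1-c1ccccc1` carries it on the ring carbon next to the phenyl-bearing nitrogen. Each product ring has five atoms, two of them nitrogens. At each transition state the reacting atoms form a ring of five atoms.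

The forecaster reasoned that C6 would be the electrophilic end of the chain and that N9 would be the nucleophilic end. The forecaster thought that the alkyl substituent would place the larger coefficient of the donating orbital on C7. The forecaster assumed that the fluorines would stand too remote from the triple bond to reverse this polarization. The best orbital match should then pair C6 with C7 and N9 with C4. The forecaster judged that the phenyl ring and the chlorine would encumber both ends and that neither path should gain a clear edge from them. The forecaster expected that the path with the substituted carbon at nitrogen would have the lower barrier, and it guessed the size of the gap between the two.

What follows is electronic energy at ωB97M-V/def2-TZVP on geometries from B3LYP-D3(BJ)/def2-SVP in the gas phase wherever nothing else is named, with each barrier counted from the separated molecules. On the order of the two paths, the blind forecast that the substituted carbon at nitrogen path would have the lower barrier holds: the barrier in electronic energy above the separated molecules at ωB97M-V/def2-TZVP//B3LYP-D3(BJ)/def2-SVP in the gas phase on the substituted carbon at nitrogen path, 3.4 kcal/mol, is lower than that on the substituted carbon at carbon path, 5.3 kcal/mol. The blind forecast of 2.5 kcal/mol for the gap by which the substituted carbon at nitrogen path would lie below the other, both barriers taken in electronic energy above the separated molecules at ωB97M-V/def2-TZVP//B3LYP-D3(BJ)/def2-SVP in the gas phase, came out 0.6 kcal/mol too large, which counts as a hit. The substituted carbon at nitrogen path is favoured over the substituted carbon at carbon path, of the paths computed. In the calculation, the barrier in electronic energy above the separated molecules at ωB97M-V/def2-TZVP//B3LYP-D3(BJ)/def2-SVP in the gas phase of the substituted carbon at nitrogen path lies 1.9 kcal/mol below that of the substituted carbon at carbon path. A second pair of barriers comes straight from the geometry calculations: the barrier in electronic energy above the separated molecules at B3LYP-D3(BJ)/def2-SVP in the gas phase on the substituted carbon at nitrogen path, -1.8 kcal/mol, is lower than that on the substituted carbon at carbon path, 1.3 kcal/mol. Beside these barriers stand the reaction energies, and the reaction energy in electronic energy between the separate, relaxed molecules of the two sides at ωB97M-V/def2-TZVP//B3LYP-D3(BJ)/def2-SVP in the gas phase on the substituted carbon at nitrogen path, -116.5 kcal/mol, is higher than that on the substituted carbon at carbon path, -118.0 kcal/mol.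

How far have the new bonds come at the saddle points, and how are the charges spread there? For both questions, the bond orders are of Wiberg's kind, in the IAO basis and the charges are IAO charges, at B3LYP-D3(BJ)/def2-SVP. The transition state is early in both paths. C6-C4 has made 15% of its change in bond order at the transition state of the substituted carbon at carbon path, and N9-C7 has made 12% of its change in bond order. C6-C4 and N9-C7 are about equally far along at the transition state of the substituted carbon at carbon path. Turning to the other orientation, C6-C7 has made 16% of its change in bond order at the transition state of the substituted carbon at nitrogen path, and N9-C4 has made 9% of its change in bond order.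

The charges can now be set side by side, atom by atom. At the chlorine-bearing end of the chain, the charge on C6 at the transition state of the substituted carbon at nitrogen path, -0.04 e, is more positive than that at the transition state of the substituted carbon at carbon path, -0.07 e. At the phenyl-bearing end, the charge on N9 at the transition state of the substituted carbon at nitrogen path, -0.20 e, is more negative than that at the transition state of the substituted carbon at carbon path, -0.16 e. On the alkyne side, the hydrogen-bearing carbon shows -0.20 e on C7 at the transition state of the substituted carbon at carbon path and -0.22 e on C7 at the transition state of the substituted carbon at nitrogen path. The carbon with the difluoroethyl group shows -0.04 e on C4 at the transition state of the substituted carbon at carbon path and -0.02 e on C4 at the transition state of the substituted carbon at nitrogen path. Which charge goes with the barrier in this pair?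

In this pair the lower barrier in electronic energy above the separated molecules at ωB97M-V/def2-TZVP//B3LYP-D3(BJ)/def2-SVP in the gas phase goes with the more negative charge on N9 at the transition state.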